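`C[c:8]1[n:9][n:2](-c2ccc(C#N)cc2)[c:4](=O)[o:3]1`

Two bonds have to be broken, C8-O3 and N2-C4, and none has to be made, in the reaction `C[c:8]1[n:9][n:2](-c2ccc(C#N)cc2)[c:4](=O)[o:3]1>>C[C:8]#[N+:9][N-:2]c1ccc(C#N)cc1.O=[C:4]=[O:3]`. As drawn, from left to right, this step is a loss of carbon dioxide from a 1,3,4-oxadiazol-2(3H)-one to a nitrile imine. The reactant `C[c:8]1[n:9][n:2](-c2ccc(C#N)cc2)[c:4](=O)[o:3]1` is a five-membered ring of the atoms C8, N9, N2, C4 and O3. C8 carries a methyl group and stands between O3 and N9 in the ring. N2 stands between N9 and C4 and carries a phenyl ring, which has a cyano group para to N2. C4 stands between N2 and O3 and carries the exocyclic carbonyl oxygen. No atom of the reactant bears a formal charge as drawn. With both bonds gone, the ring is open at two points and two molecules result. One of them is `O=[C:4]=[O:3]`, built from C4, O3 and the carbonyl oxygen. C4-O3 rises to a double bond there, and C4 has the two oxygen atoms as its only neighbours. The other molecule is the open chain `C[C:8]#[N+:9][N-:2]c1ccc(C#N)cc1`, which runs from the methyl carbon through C8, N9 and N2 to the phenyl ring. C8-N9 is drawn as a triple bond in this chain, and C8 has the methyl carbon and N9 as its two neighbours. N9 bears a formal positive charge and N2 a formal negative charge, and the chain is neutral overall. N2 has N9 and the phenyl ring as its two neighbours. Nothing was optimised in a solvent model: the gas-phase geometries are kept, and the energy in such a model is computed on them as they are; each barrier stands above the reactant at its lowest located minimum; every barrier here is an electronic energy at B3LYP-D3(BJ)/def2-SVP. From the gas phase to a conductor-like polarizable continuum model of acetonitrile this step's barrier goes from 53.2 kcal/mol to 49.1 kcal/mol: the change of medium shifts the barrier by -4.1 kcal/mol. Among the steps counted for the class, 111 in all, the same change of medium shifts the barrier by -4.0 kcal/mol in the median, and by -5.4 kcal/mol to -2.7 kcal/mol in eight of ten; this step is one of the counted; it lies within that span. With a further step of the class in view, its barrier in the gas phase less 4.0 kcal/mol stands for the one in the conductor-like model of acetonitrile; the margin that goes with the estimate is 1.4 kcal/mol (so far does the span reach from its median); that margin is on the change of medium alone. On the present step 53.2 kcal/mol less 4.0 kcal/mol comes out at 49.2 kcal/mol; in the conductor-like model of acetonitrile the calculation finds 49.1 kcal/mol; the two lie 0.1 kcal/mol apart, inside the margin; the barrier in the gas phase, left as it is, lies 4.1 kcal/mol from the value computed in the conductor-like model of acetonitrile.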